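How high is the barrier for handing a hydride and a proton to this ketone? Here is the step, from start to end: `O[C@@H](c1nc2ccccc2s1)[C:5](c1cc2ccccc2o1)=[O:1].[IrH+:3]1<-2<-3<-4<-5(<-[cH-]6[cH]5[cH]4[cH]2[cH]63)<-[NH2:4]CC[N:7]1S(=O)(c1ccc(C)cc1)=O>>O[C@@H](c1nc2ccccc2s1)[C@H:5](c1cc2ccccc2o1)[OH:1].[Ir+:3]<-1<-2<-3<-45([NH:4]CC[N:7]5S(c5ccc(C)cc5)(=O)=O)<-[cH-]5[cH]1[cH]4[cH]3[cH]52`

Both energies and geometries were obtained with OrbMol v2, a neural network potential. Now to reading the drawing. An arrow shows a ligand atom that lends electrons to the metal, and neighbouring carbons with arrows are held side-on as one unit. In the starting complex Ir3 holds cyclopentadienyl and a tosylated ethylenediamine. N4 and N7 are both bonded to Ir3, and with the ethylene bridge between them they make a five-membered ring that includes the metal. The sulfur on N7 carries a para-methylphenyl ring. H3 sits on Ir3, and H4 sits on N4. The charges drawn on the metal and on its ring cancel, and the complex is neutral.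

Now the partner. The carbonyl carbon C5 is bonded to O1, to a benzofuran ring system at the carbon beside the ring oxygen, and to a stereocentre carrying a hydroxyl group and a benzothiazole at the carbon between nitrogen and sulfur. At the start and at the end the two molecules form a single complex. What happens here is the reduction of a carbonyl group by an iridium hydride and the amine bound beside it. By the drawing, C5-H3 and O1-H4 form, and Ir3-H3 and N4-H4 break. In the drawn end, C5 is a second stereocentre, the organic partner is a diol, and N4 keeps a hydrogen while staying bonded to Ir3 and to the bridge.

The drawing leaves some things open. Do the hydride and the proton travel together, or one after the other? How far has each one gone at the top of the path? How much does C5-O1 stretch on its way to a single bond? Does N4 pull in toward Ir3 once H4 leaves? What line do the moving hydrogens follow?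

Take the departing hydrogens first. In the reactant form Ir3-H3 is 1.58 Å, at the transition state 1.96 Å. In the reactant form N4-H4 is 1.02 Å, at the saddle point 1.14 Å. The hydride still bridges metal and carbon at the transition state, nearer to carbon, while the proton is on the move. C5-H3 passes from 1.20 Å at the saddle to 1.10 Å in the product form. In the product form O1-H4 stands at 0.98 Å. No length is given for O1-H4 in the transition state, where the method is less certain.

Then the carbonyl and the frame around the metal. O1-C5 is 1.21 Å in the reactant form, 1.32 Å at the saddle and 1.40 Å in the product form. At the transition state Ir3-N4 is 2.10 Å; it is 2.14 Å in the reactant form and 1.94 Å in the product form. Ir3-N7 runs from 2.09 Å through 2.04 Å at the saddle to 2.01 Å. For the paths of the hydrogens, the angle Ir3-H3-C5 measures 155° in the transition structure, and at the transition state the angle N4-H4-O1 comes to 164°.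

Now the energies. OrbMol v2 was fitted to ωB97M-V/def2-TZVPD; a small network trained at that level on similar steps corrected its electronic energies. Zero-point energy is missing from the electronic energies, and a hydrogen moves in this step. Counting starts at the starting form, with gas-phase electronic energy. The answer to the opening question: the path crosses a saddle point 21.7 kcal/mol above the start. One conformer and arrangement of the partners was followed, and a lower one is not ruled out. Counted from the start, the final form is 2.4 kcal/mol higher. That leaves 19.3 kcal/mol for the reverse step. The earlier and later steps of the cycle were not calculated.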